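Let us start with what sits on the reacting atoms of the imidate `FC(F)(F)[C:4]([O:2][CH2:6][C:1](C1CCC1)=[CH2:9])=[NH:8]`. C4 carries a trifluoromethyl group beside O2 and N8. C1 carries a cyclobutyl group, and it stands between the two methylene ends C6 and C9. We put the whole step on the board: `FC(F)(F)[C:4]([O:2][CH2:6][C:1](C1CCC1)=[CH2:9])=[NH:8]>>FC(F)(F)[C:4](=[O:2])[NH:8][CH2:9][C:1](C1CCC1)=[CH2:6]`.

The step drawn here, read from left to right, is a [3,3]-sigmatropic rearrangement of an allylic imidate to an amide (the Overman type).

N8-C9 forms and O2-C6 breaks in the same step. C4-O2 rises to a double bond and C6-C1 rises to a double bond, while N8-C4 drops to a single bond and C1-C9 drops to a single bond. At the transition state the reacting atoms form a ring of six atoms, in a chair.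

What should we look for from the structures alone? The forecaster reasoned that the trifluoromethyl group would pull electron density from C4. The forecaster expected that pull to weaken O2-C6 and to lower the barrier against a simple alkyl imidate. The forecaster judged the cyclobutyl group to be a bystander. On the energy of the whole step, the forecaster reasoned that an amide should be clearly more stable than an imidate. It thought the shifted alkene should add little to that, since the product would keep the same substitution pattern at its double bond.

Now we need an energy, and with it a convention. Unless something else is named, barriers are counted from the reactant at its lowest located minimum and given in electronic energy, in the gas phase, at ωB97M-V/def2-TZVP//B3LYP-D3(BJ)/def2-SVP. For our step the calculation gives a barrier of 37.8 kcal/mol in electronic energy above the reactant at its lowest located minimum at ωB97M-V/def2-TZVP//B3LYP-D3(BJ)/def2-SVP in the gas phase. As for the height of the climb, the blind forecast of 27.0 kcal/mol for the barrier in electronic energy above the reactant at its lowest located minimum at ωB97M-V/def2-TZVP//B3LYP-D3(BJ)/def2-SVP in the gas phase was 10.8 kcal/mol too low.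

The path also has a starting point of its own, the minimum at its reactant end. From there we count a barrier of 28.4 kcal/mol in electronic energy above the minimum at the reactant end of the path at ωB97M-V/def2-TZVP//B3LYP-D3(BJ)/def2-SVP in the gas phase.

Next we keep the structures and change the method. Level after level on the same structures (the saddle point and the minima on both sides, from B3LYP-D3(BJ)/def2-SVP), the barrier in electronic energy above the reactant at its lowest located minimum in the gas phase reads 32.4 kcal/mol at B3LYP-D3(BJ)/def2-SVP, 30.6 kcal/mol at B3LYP-D3(BJ)/6-31G(d), 38.9 kcal/mol at M06-2X/6-311+G(d,p) and 37.8 kcal/mol at ωB97M-V/def2-TZVP. We take two of these against the level of the geometries. In electronic energy in the gas phase, the change from B3LYP-D3(BJ)/def2-SVP to B3LYP-D3(BJ)/6-31G(d)//B3LYP-D3(BJ)/def2-SVP lowers the barrier, counted from the reactant at its lowest located minimum, by 1.8 kcal/mol. In electronic energy in the gas phase, the change from B3LYP-D3(BJ)/def2-SVP to M06-2X/6-311+G(d,p)//B3LYP-D3(BJ)/def2-SVP raises the barrier, counted from the reactant at its lowest located minimum, by 6.5 kcal/mol.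

That leaves where the step leads. The path ends with a reaction energy that comes to -27.4 kcal/mol in electronic energy between the minima at the two ends of the path at B3LYP-D3(BJ)/def2-SVP in the gas phase. We also have a reaction energy that comes to -26.2 kcal/mol in electronic energy between the minima at the two ends of the path at ωB97M-V/def2-TZVP//B3LYP-D3(BJ)/def2-SVP in the gas phase. The calculation adds a reaction energy that comes to -17.5 kcal/mol in electronic energy between the reactant and the product, each at its lowest located minimum at ωB97M-V/def2-TZVP//B3LYP-D3(BJ)/def2-SVP in the gas phase. The blind forecast of -18.0 kcal/mol for the reaction energy in electronic energy between the reactant and the product, each at its lowest located minimum at ωB97M-V/def2-TZVP//B3LYP-D3(BJ)/def2-SVP in the gas phase was 0.5 kcal/mol too low, which counts as a hit.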